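We start with the groups on the reacting atoms, and we put the whole step on the board: `C/[N:6]=[C:9](\C1CC1)[N-:3][N+:4]#[C:7]C1CCC1>>C[n:6]1[c:9](C2CC2)[n:3][n:4][c:7]1C1CCC1`. On the left, a methyl group stands on N6, a cyclopropyl group on C9 and a cyclobutyl group on C7. N6 is double-bonded to C9, and C9 is bonded to N3. N3 carries the formal negative charge. N4, next to it, carries the formal positive charge and has a triple bond to C7. On the right, N6 is bonded to C7 as well, and N6, C9, N3, N4 and C7 make a five-membered ring. The new bond is C7-N6. With the ring written in double and single bonds, C9-N6 drops to a single bond, N4-C7 drops to a double bond and N3-C9 rises to a double bond. The step drawn here, read from left to right, is a ring closure of an N-imidoyl nitrile imine to a 4H-1,2,4-triazole.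

Between these two minima lies a saddle point, and all three structures were optimised at B3LYP-D3(BJ)/def2-SVP in the gas phase. That one set of geometries serves every level we write up here: each other level is a single point on it. Several things are open for us. How high does the saddle point stand above the reactant at the geometry's own level? What barrier does each of the other levels give on the same structures? What reaction energy goes with each level? How far does each barrier lie from the one at the geometry's own level?

What follows is electronic energy at B3LYP-D3(BJ)/def2-SVP in the gas phase, with each barrier counted from the reactant at its lowest located minimum, wherever nothing else is named. Taking the levels in turn, the barrier in electronic energy above the reactant at its lowest located minimum in the gas phase, always with the saddle point and the minima on both sides as optimised at B3LYP-D3(BJ)/def2-SVP, comes to 4.9 kcal/mol at B3LYP-D3(BJ)/def2-SVP, 4.4 kcal/mol at B3LYP/6-31G(d), 5.6 kcal/mol at M06-2X/def2-TZVP, 4.3 kcal/mol at PBE0-D3(BJ)/def2-TZVP, 3.6 kcal/mol at ωB97M-V/def2-TZVP and 4.6 kcal/mol at ωB97X-D/def2-TZVP.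

Now we go to the product end of the path, where the five-membered ring stands closed. Here the calculation finds a -56.1 kcal/mol reaction energy between the reactant and the product, each at its lowest located minimum, in electronic energy at B3LYP-D3(BJ)/def2-SVP in the gas phase. Beside it we write a -55.7 kcal/mol reaction energy between the reactant and the product, each at its lowest located minimum, in electronic energy at B3LYP/6-31G(d)//B3LYP-D3(BJ)/def2-SVP in the gas phase. Next on the board comes a -59.4 kcal/mol reaction energy between the reactant and the product, each at its lowest located minimum, in electronic energy at M06-2X/def2-TZVP//B3LYP-D3(BJ)/def2-SVP in the gas phase. Under that stands a -60.8 kcal/mol reaction energy between the reactant and the product, each at its lowest located minimum, in electronic energy at PBE0-D3(BJ)/def2-TZVP//B3LYP-D3(BJ)/def2-SVP in the gas phase. The list goes on with a -63.1 kcal/mol reaction energy between the reactant and the product, each at its lowest located minimum, in electronic energy at ωB97M-V/def2-TZVP//B3LYP-D3(BJ)/def2-SVP in the gas phase. It closes with a -62.0 kcal/mol reaction energy between the reactant and the product, each at its lowest located minimum, in electronic energy at ωB97X-D/def2-TZVP//B3LYP-D3(BJ)/def2-SVP in the gas phase.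

Back to the barriers, one level at a time, in the order we used for them. On the top line of our list, set against B3LYP-D3(BJ)/def2-SVP, B3LYP/6-31G(d)//B3LYP-D3(BJ)/def2-SVP moves the barrier, counted from the reactant at its lowest located minimum, by 0.5 kcal/mol: the two values count as about the same; both barriers are in electronic energy in the gas phase. On the second line, set against B3LYP-D3(BJ)/def2-SVP, M06-2X/def2-TZVP//B3LYP-D3(BJ)/def2-SVP moves the barrier, counted from the reactant at its lowest located minimum, by 0.7 kcal/mol: the two values count as about the same; both barriers are in electronic energy in the gas phase. On the third line, set against B3LYP-D3(BJ)/def2-SVP, PBE0-D3(BJ)/def2-TZVP//B3LYP-D3(BJ)/def2-SVP moves the barrier, counted from the reactant at its lowest located minimum, by 0.6 kcal/mol: the two values count as about the same; both barriers are in electronic energy in the gas phase. On the fourth line, set against B3LYP-D3(BJ)/def2-SVP, ωB97M-V/def2-TZVP//B3LYP-D3(BJ)/def2-SVP lowers the barrier, counted from the reactant at its lowest located minimum, by 1.3 kcal/mol; both barriers are in electronic energy in the gas phase. On the fifth line, set against B3LYP-D3(BJ)/def2-SVP, ωB97X-D/def2-TZVP//B3LYP-D3(BJ)/def2-SVP moves the barrier, counted from the reactant at its lowest located minimum, by 0.3 kcal/mol: the two values count as about the same; both barriers are in electronic energy in the gas phase.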